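Which bonds form and break here, you ask? Begin with the step itself: `CC[C:7](Cc1c(OC)cc(=O)oc1C)=[O:1].[MnH:8]<-1<-2(<-[NH:5](CC[P:4]1(C)C)CC[P:2]2(C)C)(<-[C-]#[O+])<-[C-]#[O+]>>CC[C@@H:7](Cc1c(OC)cc(=O)oc1C)[O-:1].[Mn+:8]<-1<-2(<-[P:2](C)(CC[NH:5]1CC[P:4]2(C)C)C)(<-[C-]#[O+])<-[C-]#[O+]`. In the drawing C7-H8 forms while Mn8-H8 breaks. The step is a hydride transfer from manganese to a carbonyl carbon, which gives an ion pair. Now read what sits on the metal, the atom that carries H8 in the metal partner. In the starting complex Mn8 carries two carbon monoxide ligands and an amine pincer with two dimethylphosphino arms. A neural network potential named OrbMol v2 provided the energies and coordinates. N5 of that pincer carries H5, and in the other partner C7 carries O1, an ethyl group and a methylene link to a pyranone ring with methoxy and methyl groups. H8 is the atom that travels, and O1 and H5 are the atoms to watch beside it. All three points were calculated with paired spins, as a singlet. The drawing still leaves questions open. How do the partners lie before anything moves? At the start the two drawn molecules lie together as one complex. No bond lengths are given for the start and the end, as too few were checked. How far has H8 travelled at the saddle point? C7-H8 measures 1.66 Å at the transition state, and Mn8-H8 measures 1.73 Å at the transition state. What are O1 and H5 doing meanwhile? At the saddle point O1···H5 measures 1.77 Å, and N5-H5 is 1.03 Å at the saddle point. O1-C7 is 1.25 Å at the saddle point. Does the pincer stay on the metal during the transfer? At the saddle point Mn8-N5 comes to 2.14 Å, and at the transition state Mn8-P4 is 2.27 Å. Mn8-P2 is 2.25 Å at the saddle point. Does H8 fully leave the metal? At the end H8 still bridges to Mn8, though no bond is drawn. Where do the charged partners finish? At the end H5 is still on N5 and holds O1, and the two ions lie together as a pair. Now turn to the energies. OrbMol v2 aims to copy ωB97M-V/def2-TZVPD, and a small network trained at this level on like steps corrected its electronic energies. How tall is the climb? The zero is the first minimum, with gas-phase electronic energy. The path takes a climb of 7.6 kcal/mol to the saddle point. The start is one located arrangement of the partners, in one conformer, which need not be the lowest. Where does the path finish? The second minimum sits 3.2 kcal/mol above the first. The path also holds a return barrier of 4.4 kcal/mol. The electronic energies contain no zero-point energy, while a hydrogen moves in this step. The other steps of the cycle were not computed.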